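`N#Cc1ccc[c:7]([S@+:9]([CH2-:6])[CH2:8][CH3:1])c1`

Three bonds have to be made or broken, H1-C6, H1-C1 and C8-S9, in this reaction: `N#Cc1ccc[c:7]([S@+:9]([CH2-:6])[CH2:8][CH3:1])c1>>N#Cc1ccc[c:7]([S:9][CH3:6])c1.[CH2:8]=[CH2:1]`. The step drawn here, read from left to right, is an alpha',beta elimination of a free sulfonium ylide over five centres, the ylide carbon taking the beta hydrogen, giving an alkene and a sulfide. On the left stands one molecule, a sulfonium ylide. Its sulfur, S9, carries the positive charge and holds three carbons: C6, a methylene with the negative charge; C8, the methylene of an ethyl group; and C7, a carbon of a benzene ring with a cyano group meta to it. The other carbon of the ethyl group, C1, is a methyl carbon, and H1 is one of its three hydrogens. S9 is drawn as a stereocentre. On the right stand two molecules. H1 passes from C1 to C6: H1-C6 forms and H1-C1 breaks, and C6 ends up as a methyl group on sulfur. C8-S9 breaks, which takes C8 and C1 off S9, and C1-C8 rises to a double bond, giving ethene. The other product is a neutral aryl methyl sulfide, with S9 bonded to C6 and C7 and no formal charge on either S9 or C6. Every structure stays as optimised in the gas phase; a solvent model changes the energy alone; each barrier stands above the reactant at its lowest located minimum; the barriers told here are electronic energies, all at B3LYP-D3(BJ)/def2-SVP. This step has a barrier of 12.6 kcal/mol in the gas phase and one of 13.6 kcal/mol in a conductor-like polarizable continuum model of acetonitrile; the shift with the change of medium is +1.0 kcal/mol. Across the 62 steps counted in this class, the median shift of the barrier is +1.2 kcal/mol; eight of ten lie between +0.3 kcal/mol and +2.2 kcal/mol; this step, itself not counted, lies within that span. If a further step of this class is in question, the class's rule gives that step's barrier in the conductor-like model of acetonitrile as the one in the gas phase plus 1.2 kcal/mol, in most cases within 1.0 kcal/mol (so far does the span reach from its median); the margin speaks of the shift alone and leaves open whether the continuum model is right; with 1.0 kcal/mol of margin on 1.2 kcal/mol, eight cases of ten share the sign of the shift, while its size runs from +0.3 kcal/mol to +2.2 kcal/mol: which way is settled, how far is not. Carried out on this step, the rule gives 12.6 kcal/mol plus 1.2 kcal/mol, that is 13.8 kcal/mol, and the calculation in the conductor-like model of acetonitrile has 13.6 kcal/mol, so that 0.2 kcal/mol lies between the two, inside the margin; with nothing added the gap would be 1.0 kcal/mol.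

How often such an estimate holds was counted on some computed cases of the class; for further cases it may hold less often.

With the geometries unchanged, a better level, ωB97M-V/def2-TZVP, gives this step a gas-phase barrier of 20.8 kcal/mol.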